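Start with what the forecaster had in front of it. It could see the structures, the bonds that change, the level, the medium and the question asked. It could see no number from the calculation. You get the same view now: `Fc1ccc([C:3]#[N+:8][O-:2])cc1.FC(F)(F)[C:1]#[CH:9]>>Fc1ccc(-[c:3]2[n:8][o:2][c:1](C(F)(F)F)[cH:9]2)cc1`. As drawn, from left to right, this step is a 1,3-dipolar cycloaddition of a nitrile oxide to an alkyne. Partner A is `[O-:2][N+:8]#[C:3]c1ccc(F)cc1`, which bears O2, C3 and N8, and partner B is `[CH:9]#[C:1]C(F)(F)F`, which bears C1 and C9.

Read the drawing with me. C3 carries the fluorinated aryl ring and is bonded to N8, and N8 is bonded to O2. C9 is the terminal alkyne carbon with its hydrogen, and C1 carries the trifluoromethyl group. Two new bonds form, C3-C9 and O2-C1, so the product holds a ring of five atoms.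

What would you make of that with no numbers? The forecaster reasoned that the new ring should make the step strongly downhill. From this it concluded that the transition state would sit on the reactant side with both forming bonds still long. The transition state was therefore expected to be early.

Which bond should be the shorter one there? The forecaster reasoned that C3 would be the electrophilic end of the dipole and O2 the nucleophilic end. The forecaster thought the para fluorine would sharpen the electrophilic character of C3. It reasoned that the trifluoromethyl group should pull density out of the triple bond and leave the larger share of the frontier orbital on C9. C1 should be shielded by that group, and the oxygen end should overlap more weakly with that carbon. The forecaster expected C3-C9 to be the shorter of the two forming bonds at the transition state and O2-C1 to be the longer.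

And how high should the barrier be? The forecaster thought a nitrile oxide and an electron-poor alkyne should make good partners. It reasoned that the free energy barrier would owe its height mainly to the cost of bringing two molecules into one rigid arrangement.

Now turn to the calculation. The path runs in one stage. Take the forming bonds one at a time, at the saddle point. The optimised structure has C3-C9 at 2.23 Å at the transition state. The forecast of 2.15 Å for C3-C9 proved 0.08 Å too short, which counts as a hit. And the bond at the oxygen end? There you find O2-C1 at 2.29 Å. The forecast of 2.35 Å for O2-C1 proved 0.06 Å too long, which counts as a hit. At the close of the path the ring has C3-C9 at 1.44 Å at the product end of the path and O2-C1 at 1.34 Å.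

How far have these bonds come? To answer that, note that the bond orders are of Wiberg's kind, in the IAO basis and the charges are IAO charges, at B3LYP-D3(BJ)/def2-SVP. The forming bonds carry a C3-C9 bond order of 0.26 at the transition state and an O2-C1 bond order of 0.19. C3-C9 has made 21% of its change in bond order, and O2-C1 has made 17% of its change in bond order. The two forming bonds have made 19% of their change in bond order on average. Inside the partners you meet an N8-O2 bond order of 1.44, a C3-N8 bond order of 2.09 and a C9-C1 bond order of 2.61. The saddle point also has a synchronicity of 0.88 at the transition state. The blind forecast that the transition state would be early holds: the saddle point is early.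

Now for energies, and the convention comes here: the level is ωB97X-D/def2-TZVP//B3LYP-D3(BJ)/def2-SVP in the gas phase, the energies are given in free energy (harmonic, 1 M) and a barrier is counted from the separated molecules, unless something else is named. Pair the frontier orbitals across the two partners, and the gap from the HOMO of partner B to the LUMO of partner A at B3LYP-D3(BJ)/def2-SVP, 7.3 eV, is larger than the gap from the HOMO of partner A to the LUMO of partner B at B3LYP-D3(BJ)/def2-SVP, 6.2 eV. Does charge pass between them at the saddle point? Partner A has given up 0.06 e of charge at the transition state, and partner B has taken up 0.06 e of charge at the transition state.

Where does the step end? The step as a whole carries a -68.9 kcal/mol reaction energy at ωB97X-D/def2-TZVP//B3LYP-D3(BJ)/def2-SVP in the gas phase, in free energy (harmonic, 1 M), between the separate, relaxed molecules of the two sides. What does reaching the saddle point cost? The 15.6 kcal/mol of electronic energy to distort partner A, the 6.0 kcal/mol of electronic energy to distort partner B and the electronic interaction energy of -12.6 kcal/mol between them add up to the barrier of 9.0 kcal/mol in electronic energy above the separated molecules at B3LYP-D3(BJ)/def2-SVP in the gas phase.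

Last comes the climb you came for. The calculation arrives at a 24.7 kcal/mol barrier at ωB97X-D/def2-TZVP//B3LYP-D3(BJ)/def2-SVP in the gas phase, in free energy (harmonic, 1 M), above the separated molecules. The blind forecast of 24.0 kcal/mol for the barrier in free energy (harmonic, 1 M) above the separated molecules at ωB97X-D/def2-TZVP//B3LYP-D3(BJ)/def2-SVP in the gas phase proved 0.7 kcal/mol too low, which counts as a hit.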